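Bonds to make and break, read off `[H]/N=[C:1](/C#N)[C:7](=[O:3])[N:5](C)O>>[O+:3]#[C-:7].[H]/N=[C:1](/C#N)[N:5](C)O`: N5-C1 has to form, while C7-C1 and N5-C7 have to break. What is called its class here: steps of two public data sets, computed anew, whose bonds form, break and change in order between the same elements and in the same pattern as this one's. One molecule on the left, two on the right. The left side has no ring and no formal charge. C1 is an imine carbon: it has a double bond to a nitrogen bearing one hydrogen, a single bond to the carbon of a cyano group, and a single bond to C7. C7 is a carbonyl carbon, double-bonded to O3 and single-bonded to C1 and N5, so the left side is an amide. N5 is the amide nitrogen, and besides C7 it bears a methyl group and a hydroxyl group. Note to self: C7 is the atom that departs. Both of its single bonds are on the breaking list, and O3 is the one partner it keeps. Two bonds break and one forms, and all three lie among C1, C7 and N5. At the saddle point these three reacting atoms form a three-membered ring, and C7-O3 lies outside that ring. The imine, the cyano group, the methyl group and the hydroxyl group are drawn alike on both sides, and no bond within them is among the changes. What is new on the right: N5 sits directly on C1, and C7-O3 rises to a triple bond in carbon monoxide, with a formal negative charge on C7 and a formal positive charge on O3. On geometries from B3LYP-D3(BJ)/def2-SVP throughout: electronic energies in the gas phase, with barriers from the minimum at the reactant end of the path. 76.6 kcal/mol at M06-2X/def2-TZVP, 77.4 kcal/mol at ωB97M-V/def2-TZVP: this step's barrier moves by +0.8 kcal/mol between the two. That move has a median of +0.1 kcal/mol in its class (58 steps computed alike) and runs from -0.9 kcal/mol to +0.8 kcal/mol in eight of ten: this step lies at the upper edge of that span. A small median move, +0.1 kcal/mol: what counts on a next step of this class computed alike is the allowance, 1.0 kcal/mol around the barrier at M06-2X/def2-TZVP with the median added: it held in eight of ten or more of these steps. For this step too the sum came within the allowance: 76.7 kcal/mol, 0.7 kcal/mol from its barrier at ωB97M-V/def2-TZVP; without the median added the miss is 0.8 kcal/mol; this step is itself among the 58 steps counted.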